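You have a cyclohexane ring here, joined through an amine nitrogen to an indazole, a benzene ring fused to a pyrazole ring; that benzene ring carries an oxygen, and a methylene leads from this oxygen to a chlorophenyl ring. Take a look: `[CH2:4]1[C@@H:6]([CH2:7][CH2:8][CH2:3][C@H:2]1[C:5](OC)=O)[NH:1]c1[nH]nc2c1c(OCc1ccc(Cl)cc1)ccc2`. The origin of energies and geometries is OrbMol v2, which is a neural network potential. Which part moves? Follow the cyclohexane atoms C2-C3-C8-C7-C6-C4, and the ring closes from C4 back to C2. C2 carries a methyl ester through its carbonyl carbon C5, C6 carries the nitrogen N1 with the whole indazole arm, and C4 stands between these carbons. What happens here is a cyclohexane ring passing out of its chair. The drawing fixes the face each group takes, yet it leaves the folding open. How do the ester and the amine stand at the start? In the chair, C5 on C2 is axial and N1 on C6 is equatorial. The path starts from this chair, which need not be the lower one. Where does the ring go from there? From the chair the ring moves to a twist-boat. How does the folding read in numbers? The total pucker of the ring goes from 0.58 Å in the chair to 0.59 Å in the transition structure and to 0.81 Å in the twist-boat. The potential approximates ωB97M-V in def2-TZVPD. What does the trip cost you? Gas-phase electronic energy is meant, measured from the starting form. The ring crosses a 9.9 kcal/mol barrier. The barrier belongs to one starting conformer. The second minimum sits 4.0 kcal/mol above the first, which leaves 5.9 kcal/mol for the reverse step. The step ends short of the opposite chair, which was left out.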